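Question: Trace the reaction `F[C:2][Cl:3].CC(=O)c1ccc([SiH:9](C)C)cc1>>CC(=O)c1ccc([Si:9](C)(C)[C@@H:2](F)[Cl:3])cc1` from the reactant end to the product end, and state where its transition state lies and how high its barrier is.

Answer: Two bonds have to be made, C2-Si9 and C2-H9, and one has to be broken, Si9-H9. The step drawn here, read from left to right, is an insertion of a singlet carbene into the Si-H bond of a hydrosilane. The carbene partner is `F[C:2][Cl:3]`: its carbon C2 bears a fluorine and Cl3 and no further atom. The silane partner is `CC(=O)c1ccc([SiH:9](C)C)cc1`: Si9 bears H9, two methyl groups and a benzene ring, and that ring carries an acetyl group para to Si9. In the drawn product, `CC(=O)c1ccc([Si:9](C)(C)[C@@H:2](F)[Cl:3])cc1`, C2 bears four atoms: fluorine, Cl3, the former H9 and Si9. Si9 now bears C2 where it bore H9, with its two methyl groups and the ring still in place. So H9 has changed its partner, from Si9 to C2, and C2 has gained two new neighbours in the same step. Nothing is drawn to change at the acetyl group, and the ring stays as it is. The drawing fixes which atoms change partners; the energies and the course of the bonds along the path are for the calculation to give.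

For the path, the level is B3LYP-D3(BJ)/def2-SVP in the gas phase, the energies are given in electronic energy and a barrier is counted from the complex of the two partners, unless something else is named. The bonds are followed by their orders as well as their lengths, and the bond orders are of Wiberg's kind, in the IAO basis.

The atoms to look at on the climb are C2, Si9 and H9: C2 is the atom of both new bonds, and H9 belongs to one new bond and to the one that breaks. 24% of the way along the stretch of the path in which the bonds change, the electronic energy at B3LYP-D3(BJ)/def2-SVP in the gas phase lies 5.5 kcal/mol above the complex of the two partners; C2-Si9 measures 2.81 Å (bond order 0.10), C2-H9 measures 2.16 Å (0.08), Si9-H9 measures 1.50 Å (0.83).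

Where does the transition state lie on this stretch? 65% of the stretch of the path in which the bonds change lies before the transition state. How high does the path stand there? The calculation gives an 8.9 kcal/mol barrier above the complex of the two partners, in electronic energy at B3LYP-D3(BJ)/def2-SVP in the gas phase. Beside it stands an 8.9 kcal/mol barrier above the complex of the two partners, in electronic energy at ωB97M-V/def2-TZVP//B3LYP-D3(BJ)/def2-SVP in the gas phase. How far have the three bonds come at this saddle point? The three forming and breaking bonds have made 37% of their change in bond order at the transition state, on average: by that measure (under 40% early, over 60% late) it is early; where it lies on the way, in per cent of the stretch, is another measure. Along the path the bonds change in one stage.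

H9 is the atom to look at next, in C2-H9 and in Si9-H9. 76% of the way along the stretch of the path in which the bonds change, the electronic energy at B3LYP-D3(BJ)/def2-SVP in the gas phase lies 6.9 kcal/mol above the complex of the two partners; C2-Si9 measures 2.15 Å (bond order 0.48), C2-H9 measures 1.48 Å (0.55), Si9-H9 measures 1.65 Å (0.38). The point at 76% of that stretch is not the path's end: its energy stands 74.7 kcal/mol above the minimum at the product end of the path. For the step as a whole, the calculation arrives at a reaction energy that comes to -67.8 kcal/mol between the minima at the two ends of the path, in electronic energy at B3LYP-D3(BJ)/def2-SVP in the gas phase.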